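`C[C:1](C)=[N+:2](C(F)F)[B-:4](F)(F)[CH2:3][CH:9]=[CH2:8]`

Which quantity changes from member to member along with the barrier when an allyl group passes from boron to carbon in five compounds that differ in the group on N2?

Take the difluoromethyl member, drawn as `C[C:1](C)=[N+:2](C(F)F)[B-:4](F)(F)[CH2:3][CH:9]=[CH2:8]>>C[C:1](C)([CH2:8][CH:9]=[CH2:3])[N:2](C(F)F)[B:4](F)F`, and the ethyl member, drawn as `CC[N+:2]([B-:4](F)(F)[CH2:3][CH:9]=[CH2:8])=[C:1](C)C>>CC[N:2]([B:4](F)F)[C:1](C)(C)[CH2:8][CH:9]=[CH2:3]`. The difluoromethyl product is `[CH2:3]=[CH:9][CH2:8][C:1](C)(C)[N:2]([B:4](F)F)C(F)F` and the ethyl product is `[CH2:3]=[CH:9][CH2:8][C:1](C)(C)[N:2](CC)[B:4](F)F`. The two drawings show one and the same change. C8-C1 forms and C3-B4 breaks, and the atoms C1, N2, B4, C3, C9 and C8 make up a ring of six atoms at the transition state. Along the allyl chain, C9-C3 rises to a double bond and C8-C9 drops to a single bond. Inside the ring, N2-C1 drops to a single bond. In the reactant N2 carries a positive formal charge and B4 a negative one. In the product neither atom carries a formal charge, and B4 has two fluorines and N2 as its three neighbours. C1 bears two methyl groups at both ends of the reaction, and in the product C8 is its new neighbour.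

The other three members go through the same bond changes. The cyclopropyl member starts from `C=CC[B-](F)(F)[N+](=C(C)C)C1CC1`, the cyanomethyl member from `C=CC[B-](F)(F)[N+](CC#N)=C(C)C` and the methyl member from `C=CC[B-](F)(F)[N+](C)=C(C)C`.

What differs is the group on N2, and nothing else. N2 is the ring atom that joins C1 to B4. The varied group is bonded to N2 and stands outside the ring, two bonds from C1 and two bonds from B4. In all five members the atom bonded to N2 is a carbon. The atoms that take part in the reaction are the same throughout: C1 takes up a bond, and B4 gives one up.

The groups fall into two sets as drawn. Cyclopropyl, methyl and ethyl hold carbon and hydrogen alone, and cyclopropyl has a ring of three carbons of its own. Cyanomethyl and difluoromethyl hold other elements. In cyanomethyl a cyano group stands on the carbon bonded to N2, and in difluoromethyl two fluorines stand on that carbon.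

How high, then, is each barrier? Unless something else is named, an energy here is an electronic energy at ωB97M-V/def2-TZVP on geometries from B3LYP-D3(BJ)/def2-SVP in the gas phase and a barrier is counted from the reactant at its lowest located minimum. The members are compared by their boat transition states, and the chair ones are left out. Across the five members the calculation finds a range of 7.8 kcal/mol between the lowest and the highest value of the barrier in electronic energy above the reactant at its lowest located minimum at ωB97M-V/def2-TZVP//B3LYP-D3(BJ)/def2-SVP in the gas phase in the series. In rising order of the barrier in electronic energy above the reactant at its lowest located minimum at ωB97M-V/def2-TZVP//B3LYP-D3(BJ)/def2-SVP in the gas phase: the difluoromethyl member, 18.3 kcal/mol; the cyanomethyl member, 20.4 kcal/mol, and the cyclopropyl member, 21.3 kcal/mol, about the same; the methyl member, 22.8 kcal/mol; the ethyl member, 26.1 kcal/mol.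

The next place to look is the transition state itself, for its bonds and its charges. The bond orders are of Wiberg's kind, in the IAO basis and the charges are IAO charges, at B3LYP-D3(BJ)/def2-SVP. How far along the path does the saddle point lie? The transition state is central in all five members. How far have the two bonds of the drawn change come there? The two forming and breaking bonds have made 41% of their change in bond order on average at the transition state of the difluoromethyl member, and the two forming and breaking bonds have made 45% of their change in bond order on average at the transition state of the ethyl member. The two forming and breaking bonds have made 45% of their change in bond order on average at the transition state of the cyclopropyl member, and the two forming and breaking bonds have made 45% of their change in bond order on average at the transition state of the methyl member. Turning to the group with the cyano unit, the two forming and breaking bonds have made 44% of their change in bond order on average at the transition state of the cyanomethyl member.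

How evenly do C8-C1 and C3-B4 change at the saddle point? In rising order of the synchronicity at the transition state: the difluoromethyl member, 0.89, and the cyanomethyl member, 0.91, and the ethyl member, 0.93, about the same; the methyl member, 0.99, and the cyclopropyl member, 1.00, about the same. Now take the methyl and the cyclopropyl members in turn. At the transition state of the methyl member, C3-B4 and C8-C1 are about equally far along, and C8-C1 and C3-B4 are about equally far along at the transition state of the cyclopropyl member.

Where does the charge sit at the saddle point? The members are the contrast here, and each reacting atom can be read across them. C1 is the atom that takes up the new bond, and it is the neighbour of N2. The calculation places 0.22 e on C1 at the transition state of the difluoromethyl member and 0.19 e on C1 at the transition state of the ethyl member. Beside these stand 0.20 e on C1 at the transition state of the cyclopropyl member, 0.20 e on C1 at the transition state of the cyanomethyl member and 0.19 e on C1 at the transition state of the methyl member.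

B4 is the other neighbour of N2, and it is the atom that gives up a bond. Here the optimised structures carry 0.60 e on B4 at the transition state of the difluoromethyl member and 0.61 e on B4 at the transition state of the ethyl member. The remaining three have 0.61 e on B4 at the transition state of the cyclopropyl member, 0.60 e on B4 at the transition state of the cyanomethyl member and 0.61 e on B4 at the transition state of the methyl member.

The two ends of the allyl chain come next, C8 at the bond that forms and C3 at the bond that breaks. For C8 the calculation has -0.33 e on C8 at the transition state of the difluoromethyl member and -0.34 e on C8 at the transition state of the ethyl member. For C3 the same two members have -0.39 e on C3 at the transition state of the difluoromethyl member and -0.38 e on C3 at the transition state of the ethyl member.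

One quantity remains, and it belongs to the two ends of the reaction and to neither the bonds nor the charges of the saddle point. Now the reaction energies. In rising order of the reaction energy in electronic energy between the reactant and the product, each at its lowest located minimum at ωB97M-V/def2-TZVP//B3LYP-D3(BJ)/def2-SVP in the gas phase: the difluoromethyl member, -22.0 kcal/mol; the cyanomethyl member, -18.0 kcal/mol; the cyclopropyl member, -16.7 kcal/mol; the methyl member, -14.6 kcal/mol, and the ethyl member, -13.6 kcal/mol, about the same. Does the reaction energy go along with the barrier here?

Among the five members, in every pair that differs in both, the lower barrier in electronic energy above the reactant at its lowest located minimum at ωB97M-V/def2-TZVP//B3LYP-D3(BJ)/def2-SVP in the gas phase goes with the lower reaction energy between the reactant and the product, each at its lowest located minimum; in one further pair the barrier differs though the reaction energy does not.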